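The bonds to be made and broken are read from the reaction as drawn, `C=CC[N+:6](=[CH2:1])[O-:5].C/[CH:9]=[CH:8]/[N+](=O)[O-]>>C=CC[N:6]1[CH2:1][C@H:9](C)[C@@H:8]([N+](=O)[O-])[O:5]1`. The step drawn here, read from left to right, is a 1,3-dipolar cycloaddition of a nitrone to an alkene. Two bonds form: C1-C9 joins the methylene end of the nitrone to the alkene carbon bearing the methyl group, and O5-C8 joins the nitrone oxygen to the alkene carbon bearing the nitro group. C1-N6 drops to a single bond, and C9-C8 drops to a single bond. In the nitrone, N6 carries the allyl group and a formal positive charge, while O5 carries a formal negative charge. In the alkene, the methyl group on C9 and the nitro group on C8 stand trans across the double bond, and each of these two carbons holds one hydrogen. The product has a ring of five atoms, N6, C1, C9, C8 and O5, with the allyl group on N6 and formal charge gone from both N6 and O5. C9 and C8 are stereocentres as drawn. The transition state is the exo one, with the nitro group as the reference group. A solvent model enters by single points alone, on the geometries optimised in the gas phase; every barrier is taken from the separated molecules; the level is B3LYP-D3(BJ)/def2-SVP throughout, and the kind of energy is electronic. This step's barrier stands at 2.8 kcal/mol in the gas phase and at 3.6 kcal/mol in a conductor-like polarizable continuum model of toluene: a change of +0.8 kcal/mol. With 489 steps of this class counted, the median shift of the barrier is +1.6 kcal/mol; eight of ten lie between +0.9 kcal/mol and +2.4 kcal/mol; this step is one of the counted; it lies below that span. Turning to a further step of this class, the barrier in the gas phase plus 1.6 kcal/mol serves as the estimate of the one in the conductor-like model of toluene; that estimate has a margin of 0.8 kcal/mol, the span's greatest distance from the median; no error of a continuum model is in that margin, only the spread of the shift. With this step's own numbers the rule reads 2.8 kcal/mol plus 1.6 kcal/mol, or 4.4 kcal/mol, and the calculation in the conductor-like model of toluene has 3.6 kcal/mol, so that 0.8 kcal/mol lies between the two, inside the margin; the barrier in the gas phase, left as it is, lies just as far from the value computed in the conductor-like model of toluene, 0.8 kcal/mol; the margin goes by the span's longer side, so a step past the end that lies nearer the median may still be inside it.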